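How high is the barrier of `c1cc(NC(=O)CCC[N:6](CC(Nc2c(C)cccc2C)=O)CCC[CH2:7][Br:2])cc(c1)C>>Cc1cc(ccc1)NC(CCC[N+:6]1([CH2:7]CCC1)CC(=O)Nc1c(cccc1C)C)=O.[Br-:2]`, and how long are the two changing bonds at its transition state?

The forecaster could see the structures and the bonds that change, and it could see no number of the calculation. As drawn, the step is a displacement of bromide by an amine of the same chain, which closes a ring. N6 carries three carbon chains, and one of them ends in C7, which bears Br2. N6-C7 forms and C7-Br2 breaks. The product holds a five-membered ring with a positively charged nitrogen, beside a bromide anion.

The forecaster reasoned that turning a neutral molecule into a separated cation and anion should be costly. It reasoned that the transition state should therefore be strongly polarised. The forecaster expected the carbon-bromine bond to be well stretched there and the nitrogen-carbon bond to be fairly advanced. Several features should lower the barrier, in the forecaster's view. The five-membered closure should help. The forecaster argued that a primary carbon at C7 and bromide as a good leaving group should help too. It judged that three alkyl-type substituents should make N6 a reasonably good nucleophile. The forecaster thought that amide hydrogens reaching the departing bromide should stabilise the charge building on it. Other features should raise the barrier. The forecaster reasoned that the carbonyl-bearing methylene on N6 should reduce its nucleophilicity. It also expected a cost from giving up any contact between an amide hydrogen and the nitrogen lone pair. The forecaster concluded that the helping features should outweigh the others. It guessed one figure for the barrier and one length for each changing bond.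

Energies and coordinates were computed with a neural network potential named OrbMol v2. Values are gas-phase electronic energy, counted from the path's first minimum, unless said otherwise. The calculation gives the step a barrier of 24.3 kcal/mol. The blind forecast of 23.0 kcal/mol for the barrier ended up 1.3 kcal/mol too low. For the step as a whole, the two sides differ by a 1.1 kcal/mol reaction energy, from one end of the path to the other, with the products together as an ion pair. The path began from one initial conformer.

The transition state itself comes next. Wiberg bond orders come from GFN2-xTB. There the two changing bonds carry a bond order of 0.35 for N6-C7 in the transition structure and a bond order of 0.52 for C7-Br2.

On the forming bond, the optimised structure has an N6-C7 length of 2.01 Å at the saddle point, and the product has an N6-C7 length of 1.54 Å at the product end. The blind guess of 2.05 Å for N6-C7 in the transition state lay 0.04 Å too long.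

The breaking bond shows C7-Br2 of length 1.95 Å in the path's first minimum, and the transition state has a C7-Br2 length of 2.53 Å in the transition structure. The guess of 2.50 Å for C7-Br2 ended up 0.03 Å too short. The potential approximates ωB97M-V/def2-TZVPD. The reaction energy is uphill only because nothing solvates the ions in the gas phase: in a polar solvent such a ring closure runs downhill, to the ammonium salt.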